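Trust nothing that is undrawn, and start with the drawing: `N[CH-:7]/[NH+:8]=[N:6]\[CH2:5][CH3:4]>>N[CH:7]([NH:8][N:6]=[CH2:5])[CH3:4]`. On the left, C7 carries an amino group, one hydrogen and the formal negative charge. It is bonded to N8, which carries one hydrogen and the formal positive charge. N8 is double-bonded to N6, and N6 holds an ethyl group through C5, with the methyl carbon C4 at its tip. On the right, both formal charges are gone. C7 still carries its amino group and its hydrogen, and it now also carries the methyl carbon C4. C5 has become a methylene end on N6. Check the hydrogens: C7 has one on both sides, N8 one, C5 two and C4 three, so no hydrogen moves. What moves is the methyl group, from C5 to C7. C7-C4 forms and C4-C5 breaks, C5-N6 rises to a double bond, and N6-N8 drops to a single bond. C7-N8 is drawn single on both sides.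

A drawing stops at connectivity and formal charge, and the numbers need their terms. Throughout, by bond order is meant the Wiberg bond order in the IAO basis. Barriers are counted from the minimum at the reactant end of the path; unless something else is named they are given in electronic energy, in the gas phase, at B3LYP-D3(BJ)/def2-SVP.

Look at C4, the methyl carbon. How far does it stand from C7 and from C5, and what energy goes with those distances? At 24% of the stretch of the path in which the bonds change the electronic energy at B3LYP-D3(BJ)/def2-SVP in the gas phase is 40.2 kcal/mol above the minimum at the reactant end of the path, with C7-C4 at 2.42 Å (bond order 0.18), C4-C5 at 1.96 Å (0.74).

Where does the transition state lie? The transition state lies at 41% of the stretch of the path in which the bonds change. Is that position early, central or late? Judged by how far the bond changes have come, the transition state is central. Reaching it takes a barrier in electronic energy above the minimum at the reactant end of the path at B3LYP-D3(BJ)/def2-SVP in the gas phase that comes to 46.0 kcal/mol. A second calculation places beside it a barrier in electronic energy above the minimum at the reactant end of the path at ωB97M-V/def2-TZVP//B3LYP-D3(BJ)/def2-SVP in the gas phase that comes to 46.5 kcal/mol. The path has a single stage.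

Now test the claim of the drawing at C4 itself. Does C4-C5 really let go of the methyl carbon, and does C7-C4 really take hold of it? At 98% of the stretch of the path in which the bonds change the electronic energy at B3LYP-D3(BJ)/def2-SVP in the gas phase is 6.2 kcal/mol above the minimum at the reactant end of the path, with C7-C4 at 1.78 Å (bond order 0.91), C4-C5 at 2.57 Å (0.03). The point at 98% of that stretch is not the path's end: its energy stands 27.9 kcal/mol above the minimum at the product end of the path. The calculation gives a reaction energy in electronic energy between the minima at the two ends of the path at B3LYP-D3(BJ)/def2-SVP in the gas phase that comes to -21.7 kcal/mol.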